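I start with what the forecaster could see: the two structures, the bonds that change, and the question. No energy, no length, no bond order from any calculation was in view.

The reactant is `N[C:9](=[CH2:5])/[CH:8]=[CH:2]\N`. It is an open chain of four carbons, C5, C9, C8 and C2, with an amino group on C9 and another on C2. The product is `N[C:9]1=[CH:8][C@@H:2](N)[CH2:5]1`. The same four carbons now make a ring. I read off the changes. C2-C5 forms, and that closes the ring. C9-C5 drops to a single bond. C9-C8 rises to a double bond. C8-C2 drops to a single bond. No bond of the carbon frame breaks. C2 ends up as a saturated ring carbon that still bears its amino group. C9 keeps its amino group on a double bond.

Now the reasoning of the forecast. The forecaster reasoned that closing an open diene to a four-membered ring should cost energy overall. It reasoned that such a closure should therefore carry a high barrier. The forecaster thought the amino group on C2 would stabilise the open chain by feeding into the conjugated system. It reasoned that this help would be gone in the product, since the nitrogen would then sit on a saturated carbon. The forecaster judged that the amino group on C9 would matter little either way. From this the forecaster concluded that the barrier should lie somewhat above that of the unsubstituted closure. For the geometry, the forecaster pictured a partly made C2-C5 contact with twisted chain ends. The forecaster argued that a step expected to cost energy should have a transition state that looks like the ring. The forecaster concluded that the transition state should be late.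

I turn to the calculation, geometry before energy. The reacting atoms form a ring of four atoms at the saddle point, and along the path the bonds change in one stage. The calculation gives C2-C5 measuring 2.19 Å at the transition state, against C2-C5 measuring 1.57 Å at the product end of the path.

How far along is the electronic change? A convention is needed here: bond orders are Wiberg bond orders in the IAO basis and charges are IAO charges, at B3LYP-D3(BJ)/def2-SVP. The calculation gives a bond order of 0.55 for C2-C5 at the transition state, and C2-C5 stands at 54% of its change in bond order. Around the ring it finds a bond order of 1.26 for C9-C5, a bond order of 1.47 for C9-C8 and a bond order of 1.28 for C8-C2. For the charges on the two chain ends, the calculation gives C5 with a charge of -0.44 e at the reactant end of the path and C2 with a charge of -0.01 e. At the saddle point it gives C5 with a charge of -0.37 e at the transition state and C2 with a charge of 0.04 e.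

Now the energies, and again a convention comes in: barriers are counted from the minimum at the reactant end of the path; unless something else is named they are given in electronic energy, in the gas phase, at M06-2X/def2-TZVP//B3LYP-D3(BJ)/def2-SVP. The calculation gives a reaction energy of 13.3 kcal/mol in electronic energy between the minima at the two ends of the path at M06-2X/def2-TZVP//B3LYP-D3(BJ)/def2-SVP in the gas phase. For the climb, on this one geometry the barrier in electronic energy above the minimum at the reactant end of the path in the gas phase comes to 54.6 kcal/mol at B3LYP-D3(BJ)/def2-SVP, 54.8 kcal/mol at ωB97M-V/def2-TZVP and 56.4 kcal/mol at M06-2X/def2-TZVP.

I go through the guesses one by one. On the new bond: the blind forecast of 2.15 Å for C2-C5 at the transition state came out 0.04 Å too short, which counts as a hit. On the place of the saddle point along the path: the blind forecast that the transition state would be late does not hold: this is a central transition state. On the height of the climb: the blind forecast of 42.0 kcal/mol for the barrier in electronic energy above the minimum at the reactant end of the path at M06-2X/def2-TZVP//B3LYP-D3(BJ)/def2-SVP in the gas phase came out 14.4 kcal/mol too low.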